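Start with what is drawn: `[CH:7]#[N+:5][CH2-:4].C[C:3](C)=[CH:6]C1CC1>>C[C:3]1(C)[CH2:4][N:5]=[CH:7][C@@H:6]1C1CC1`. The alkene carbon C3 carries two methyl groups, and its neighbour C6 carries one hydrogen and a cyclopropyl group. In the other molecule, the methylene carbon C4 and the nitrile carbon C7 are both joined to N5. What has to change? C7-C6 forms, C4-C3 forms, C7-N5 drops to a double bond, and C6-C3 drops to a single bond. The product `CC1(C)CN=C[C@@H]1C1CC1` holds a five-membered ring with a carbon-nitrogen double bond. The step drawn here, read from left to right, is a 1,3-dipolar cycloaddition of a nitrile ylide to an alkene.

What should such a step cost? The forecaster reasoned that a small frontier-orbital gap would keep the intrinsic barrier low. The forecaster expected the alkyl groups to help C7 bond to C6. Bonding to a carbon already bearing two methyl groups should cost some energy, and the forecaster thought the cyclopropyl group would add to that cost. And what should the step release? The forecaster reasoned that turning two pi bonds into two carbon-carbon sigma bonds would be strongly downhill. It expected the new quaternary carbon C3 beside C6 to trim that release slightly.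

A number needs its terms, and here unless something else is named, barriers are counted from the separated molecules and given in electronic energy, in the gas phase, at ωB97M-V/def2-TZVP//B3LYP-D3(BJ)/def2-SVP. How high is the saddle point in those terms? The calculation finds a 12.2 kcal/mol barrier above the separated molecules, in electronic energy at ωB97M-V/def2-TZVP//B3LYP-D3(BJ)/def2-SVP in the gas phase. The blind forecast of 9.0 kcal/mol for the barrier in electronic energy above the separated molecules at ωB97M-V/def2-TZVP//B3LYP-D3(BJ)/def2-SVP in the gas phase proved 3.2 kcal/mol too low.

Is that the only figure a careful reader must know? Take zero-point energy next. Going from electronic energy to electronic energy with zero-point energy at B3LYP-D3(BJ)/def2-SVP in the gas phase raises the barrier, counted from the separated molecules, by 1.3 kcal/mol. The barrier then stands as a 13.5 kcal/mol barrier above the separated molecules, in electronic energy with zero-point energy at ωB97M-V/def2-TZVP//B3LYP-D3(BJ)/def2-SVP in the gas phase.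

The enthalpy of activation is the heat content of the saddle point minus that of the separated molecules, with vibrational, rotational and translational energy at the chosen temperature included. Going from electronic energy to enthalpy at B3LYP-D3(BJ)/def2-SVP in the gas phase moves the barrier, counted from the separated molecules, by 0.7 kcal/mol: the two values count as about the same. The calculation places here a 12.9 kcal/mol barrier above the separated molecules, in enthalpy at ωB97M-V/def2-TZVP//B3LYP-D3(BJ)/def2-SVP in the gas phase.

What does free energy do to the picture? Going from electronic energy to free energy (harmonic, 1 atm) at B3LYP-D3(BJ)/def2-SVP in the gas phase raises the barrier, counted from the separated molecules, by 13.4 kcal/mol. This treatment yields a 25.6 kcal/mol barrier above the separated molecules, in free energy (harmonic, 1 atm) at ωB97M-V/def2-TZVP//B3LYP-D3(BJ)/def2-SVP in the gas phase.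

Does the handling of low modes matter? Going from electronic energy to free energy (low modes after Grimme, 1 atm) at B3LYP-D3(BJ)/def2-SVP in the gas phase raises the barrier, counted from the separated molecules, by 13.7 kcal/mol. That handling yields a 25.9 kcal/mol barrier above the separated molecules, in free energy (low modes after Grimme, 1 atm) at ωB97M-V/def2-TZVP//B3LYP-D3(BJ)/def2-SVP in the gas phase.

And the standard state? Going from electronic energy to free energy (harmonic, 1 M) at B3LYP-D3(BJ)/def2-SVP in the gas phase raises the barrier, counted from the separated molecules, by 11.5 kcal/mol. The harmonic figure for that state is a 23.7 kcal/mol barrier above the separated molecules, in free energy (harmonic, 1 M) at ωB97M-V/def2-TZVP//B3LYP-D3(BJ)/def2-SVP in the gas phase. With the Grimme handling of low modes, the question has to be asked once again. Going from electronic energy to free energy (low modes after Grimme, 1 M) at B3LYP-D3(BJ)/def2-SVP in the gas phase raises the barrier, counted from the separated molecules, by 11.8 kcal/mol. The barrier there is a 24.0 kcal/mol barrier above the separated molecules, in free energy (low modes after Grimme, 1 M) at ωB97M-V/def2-TZVP//B3LYP-D3(BJ)/def2-SVP in the gas phase.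

Where does the step lead? The path shows a reaction energy of -61.7 kcal/mol between the minima at the two ends of the path, in electronic energy at B3LYP-D3(BJ)/def2-SVP in the gas phase. It also shows a reaction energy of -70.2 kcal/mol between the minima at the two ends of the path, in electronic energy at ωB97M-V/def2-TZVP//B3LYP-D3(BJ)/def2-SVP in the gas phase. The calculation reports a reaction energy of -74.3 kcal/mol between the separate, relaxed molecules of the two sides, in electronic energy at ωB97M-V/def2-TZVP//B3LYP-D3(BJ)/def2-SVP in the gas phase. The blind forecast of -55.0 kcal/mol for the reaction energy in electronic energy between the separate, relaxed molecules of the two sides at ωB97M-V/def2-TZVP//B3LYP-D3(BJ)/def2-SVP in the gas phase proved 19.3 kcal/mol too high.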